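`CC(=O)[C:4]([C:8](C)=[O:5])=[C:6]=[O:3].[CH:2]#[CH:9]`

C4 of the ketene bears two acetyl groups and a double bond to C6, and C6 in turn carries O3. One of the two acetyl groups has C8 as its carbonyl carbon, with a methyl group on C8 and O5 as its oxygen. The partner is acetylene, whose carbons C2 and C9 each carry one hydrogen and no other group. The reaction as drawn is `CC(=O)[C:4]([C:8](C)=[O:5])=[C:6]=[O:3].[CH:2]#[CH:9]>>CC(=O)[c:4]1[c:8](C)[o:5][cH:2][cH:9][c:6]1=[O:3]`. As drawn, from left to right, this step is a [4+2] cycloaddition of an alpha-oxoketene with an alkyne to a 4H-pyran-4-one. Two bonds form, O5-C2 and C6-C9. The product has a six-membered ring. In that product O5 joins C8 to C2, and C9 joins C2 to C6. The methyl group on C8 and the second acetyl group on C4 are still in place, and O3 remains on C6 as a ring carbonyl.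

The forecaster reasoned that C6 should be the most electrophilic site, with a cumulated carbonyl and two acyl groups on C4 that would pull density away. Attack of C9 on C6 would then be the natural first event, because it would build a carbon-carbon bond to an electron-poor carbon. The forecaster expected O5-C2 to form next as O5 captured the charge developing on C2. It reasoned that a zwitterion would be too unstable to survive as a minimum, so the path should run in one stage. Acyl ketenes should be very reactive in this role. Acetylene was thought to be a reluctant partner with no polarizing group. The linear alkyne would also have to bend on closing the ring. The electrophilicity of C6 would be balanced against the poor nucleophilicity of acetylene in the height of the barrier. The transition state was expected to lie centrally along the path.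

For the numbers that follow, barriers are counted from the complex of the two partners; unless something else is named they are given in electronic energy, in the gas phase, at B3LYP-D3(BJ)/def2-SVP. Throughout, bond orders are Wiberg bond orders in the IAO basis. Attention goes to O5-C2 and C6-C9: at 24% of the stretch of the path in which the bonds change the electronic energy at B3LYP-D3(BJ)/def2-SVP in the gas phase is 19.3 kcal/mol above the complex of the two partners, with O5-C2 at 2.25 Å (bond order 0.12), C6-C9 at 2.17 Å (0.24).

Where does the transition state lie? The transition state lies at 33% of the stretch of the path in which the bonds change. C6-C9 is further along than O5-C2 at the transition state. The blind forecast that the transition state would be central does not hold: judged by how far the bond changes have come at the transition state, 24% on average (under 40% early, over 60% late), the transition state is early; the per cent of the stretch says where it lies on the way, which is another measure.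

Do the two new bonds change together or one after the other? C6-C9 is half changed at 45% of the stretch of the path in which the bonds change, and O5-C2 is half changed at 58% of that stretch. The blind forecast that C6-C9 would change before O5-C2 along the path has the numbers leaning in its favour: they put C6-C9 ahead, though not by enough on every measure for a firm call.

For the saddle point, the calculation gives a barrier in electronic energy above the complex of the two partners at ωB97M-V/def2-TZVP//B3LYP-D3(BJ)/def2-SVP in the gas phase that comes to 26.2 kcal/mol. The same saddle point has a barrier in electronic energy above the complex of the two partners at B3LYP-D3(BJ)/def2-SVP in the gas phase that comes to 20.3 kcal/mol. The blind forecast of 22.0 kcal/mol for the barrier in electronic energy above the complex of the two partners at B3LYP-D3(BJ)/def2-SVP in the gas phase was 1.7 kcal/mol too high, which counts as a hit. As to the shape of the path, the blind forecast that the path would run in one stage holds: the path runs in one stage.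

Then O5-C2 and C6-C9 once more: at 97% of the stretch of the path in which the bonds change the electronic energy at B3LYP-D3(BJ)/def2-SVP in the gas phase is 40.4 kcal/mol below the complex of the two partners, with O5-C2 at 1.46 Å (bond order 0.99), C6-C9 at 1.50 Å (1.01). At 97% of that stretch the path is not yet at its end: the energy there lies 17.2 kcal/mol above the minimum at the product end of the path. The step has a reaction energy in electronic energy between the minima at the two ends of the path at B3LYP-D3(BJ)/def2-SVP in the gas phase that comes to -57.6 kcal/mol.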